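I begin with the drawn structures: `c1(C[CH:6]=[CH2:7])c(nccc1C#Cc1ccc(CCC(O)=O)cc1)Cl.C1CCCC(C1)[C:5]#[N+:1][O-:8]>>C1CCCC(C1)[C:5]1=[N:1][O:8][C@H:6]([CH2:7]1)Cc1c(Cl)nccc1C#Cc1ccc(CCC(=O)O)cc1`. On the left stands the substrate. Its pyridine ring carries a chlorine beside the ring nitrogen. It also carries an allyl group, whose double bond joins C6 to the terminal methylene carbon C7. On the far side of the ring, an alkyne links it to a benzene ring with a propanoic acid chain. The other partner is the cyclohexyl nitrile oxide, where C5 bears the cyclohexyl group and the chain runs on through N1 to O8. I commit to the bonds next. C7-C5 forms. C6-O8 forms. As drawn, C7-C6 is a double bond in the reactant and a single bond in the product. C5-N1 is a triple bond in the reactant and a double bond in the product. The product holds a new five-membered ring. In kind, the step is a cycloaddition of a nitrile oxide to a terminal alkene.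

Now the forecast. The forecaster had the drawings, the changing bonds, the method and what was asked, but no number. The forecaster reasoned that the partners might be bound in the gas phase by a contact between the nitrile oxide oxygen and the acid. It reasoned that some of that stabilisation would be lost in the reactive orientation. The forecaster concluded that the barrier should be somewhat raised by that loss. The forecaster assumed that C7 and C5 would overlap best and meet the least hindrance. It concluded that C7-C5 should be the shorter contact at the saddle point. The forecaster thought that the substituent at C6 would stretch C6-O8 a little further.

I turn to the height of the step. Both geometries and energies rest on OrbMol v2, which is a neural network potential. The potential approximates ωB97M-V/def2-TZVPD. A small network trained on related steps at the potential's target DFT level corrected geometries and energies alike. Counting starts at the partners' complex, in gas-phase electronic energy. The calculation yields a barrier that comes to 18.8 kcal/mol. The blind guess of 16.0 kcal/mol for the barrier was 2.8 kcal/mol too low. On the product side I write down a reaction energy of -39.5 kcal/mol between the path's two minima. The start is one located arrangement of the partners, in one conformer, which need not be the lowest.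

Next I look inside the saddle point. Wiberg bond orders and charges are those of GFN2-xTB. Which partner holds the charge there? The substrate has given up electron density at the transition state, and the cyclohexyl nitrile oxide has taken up electron density at the saddle point. In the old bonds I read a bond order of 1.67 for C7-C6 in the transition structure, a bond order of 2.11 for C5-N1 and a bond order of 1.34 for N1-O8. The two new bonds show a bond order of 0.28 for C7-C5 and a bond order of 0.20 for C6-O8.

Now the lengths. For scale, I take a C7-C5 distance of 1.50 Å at the product end of the path and a C6-O8 distance of 1.45 Å in the path's last minimum. The optimised saddle point shows C7-C5 of length 2.15 Å. The forecast of 2.21 Å for C7-C5 lay 0.06 Å too long. For the carbon-oxygen contact I note a C6-O8 length of 2.27 Å at the transition state. The forecast of 2.42 Å for C6-O8 came out 0.15 Å too long.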